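`CC[C:1]#[N+:6][O-:5].COB(OC)[C:8]#[CH:4]>>CC[c:1]1[n:6][o:5][c:8](B(OC)OC)[cH:4]1`

`CC[C:1]#[N+:6][O-:5].CO[C:8]#[CH:4]>>CC[c:1]1[n:6][o:5][c:8](OC)[cH:4]1`

The two reactions shown share their class: either one, taken from left to right as drawn, is a 1,3-dipolar cycloaddition of a nitrile oxide to an alkyne.

Both reactions start from the same nitrile oxide: an ethyl group on C1, a triple bond from C1 to N6, which bears the positive formal charge, and O5 on N6, which bears the negative one. Its partner on the left-hand side is in each case a terminal alkyne, with a triple bond between C8 and C4 and one hydrogen on C4. The dimethoxyboryl member carries a dimethoxyboryl group on C8, bound through boron; the methoxy member carries a methoxy group on C8, bound through oxygen. That group is the one change between the members. On the right-hand side of each reaction stands a single molecule with a ring of five atoms, in the sequence C1, N6, O5, C8, C4, and the formal charges on N6 and O5 are gone. Two new bonds close this ring: C1-C4 forms and O5-C8 forms. C1-N6 and C4-C8 are triple on the left-hand side and double in the ring as drawn. On the right-hand side the group stands on C8, now a ring atom bonded to O5 and C4. On both sides, then, it sits directly on an atom whose bonds change.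

The same structures, optimised at B3LYP-D3(BJ)/def2-SVP, are used for both kinds of energy, and the harmonic frequencies come from that level; two reaction energies within 1.0 kcal/mol of each other are too close to call; otherwise the more negative one is named as the lower; right-hand side less left-hand side, taken between the separate, relaxed molecules of the two sides: that is either member's reaction energy; the reaction energies compared come from the single level B3LYP-D3(BJ)/def2-SVP, for the gas phase; the zero-point-corrected energy of a molecule is its electronic energy together with what its harmonic vibrations hold at absolute zero.

Taken in electronic energy, the reaction energy is -78.4 kcal/mol in the dimethoxyboryl member's case and -90.6 kcal/mol in the methoxy member's; the difference comes to 12.2 kcal/mol, and the lower value belongs to the methoxy member.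

In the zero-point-corrected energy the dimethoxyboryl member shows a reaction energy of -73.9 kcal/mol, the methoxy member one of -85.8 kcal/mol, so that the methoxy member lies 11.9 kcal/mol lower.

On paper, the methoxy member's reaction forwards and the dimethoxyboryl member's backwards add up to an exchange, whose energy is the methoxy member's reaction energy less the dimethoxyboryl member's.

From electronic energy to the zero-point-corrected energy, +4.5 kcal/mol is the shift of the dimethoxyboryl member's reaction energy and +4.8 kcal/mol that of the methoxy member's; the difference between the two changes by 0.3 kcal/mol, from -12.2 kcal/mol to -11.9 kcal/mol.

From 172 reactions of this class 245 pairs were formed and counted: 0.2 kcal/mol is the median size of a difference's change, 4.8 kcal/mol that of a reaction energy's shift; in eight pairs out of ten the change is 0.4 kcal/mol or less; a lower member is named in electronic energy in 156 pairs; in the zero-point-corrected energy that member stays lower in 152, gives way in none, and the call is too close in 4; the pairs counted for the class include this pair.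

In the case of one more pair from this class, take the difference in the zero-point-corrected energy to be its value in electronic energy: within 0.4 kcal/mol of that value eight times out of ten; of the 156 ranked pairs the ranking survives in 152; one reaction energy alone shifts by 4.8 kcal/mol in the median, at least double the 0.2 kcal/mol of a difference; whether the harmonic treatment is right in itself, these counts do not say.

In this pair the difference changes by 0.3 kcal/mol, within the rule's 0.4 kcal/mol; the methoxy member stays the lower member, in electronic energy and in the zero-point-corrected energy.

How often such an estimate holds was counted on some computed cases of the class; for further cases it may hold less often.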